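Which bonds have to be made in `[CH:9]#[N+:2][NH-:8].O=C1N(C2CC2)C(=O)[CH:4]=[CH:3]1>>O=C1N(C2CC2)C(=O)[C@H:4]2[NH:8][N:2]=[CH:9][C@@H:3]12`? Two new bonds form, C9-C3 and N8-C4, and none of the drawn bonds breaks.

The step drawn here, read from left to right, is a 1,3-dipolar cycloaddition of a nitrile imine to an alkene.

Which atoms does each molecule bring? The nitrile imine `[CH:9]#[N+:2][NH-:8]` is a chain of three heavy atoms. C9 is its terminal carbon: it carries one hydrogen and is triple-bonded to N2. N2 stands in the middle and bears the formal positive charge. N8 is the other end of the chain, with one hydrogen and the formal negative charge.

The alkene `O=C1[CH:3]=[CH:4]C(=O)N1C1CC1` has its carbon-carbon double bond, C3-C4, inside a five-membered imide ring. C3 and C4 each carry one hydrogen, and each is joined to a carbonyl carbon. The two carbonyl groups flank the ring nitrogen, which bears a cyclopropyl group. As drawn, the ring is the same on both sides, so the labels C3 and C4 only tell its two alkene carbons apart.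

What becomes of the multiple bonds? C9-N2 drops to a double bond, and C3-C4 drops to a single bond. N8 remains bonded to N2 by a single line as drawn, and the formal charges on N2 and N8 are gone.

What shape do the reacting atoms take on the way? At the saddle point, they form a ring of five atoms.

What is new in the product `O=C1[C@H:4]2[NH:8][N:2]=[CH:9][C@H:3]2C(=O)N1C1CC1`? A five-membered ring of C3, C4, N8, N2 and C9 now shares C3-C4 with the imide ring. N8 bears its hydrogen, and C3 and C4 are stereocentres.

Electronic energies in the gas phase, barriers from the complex of the two partners; both levels on geometries from B3LYP-D3(BJ)/def2-SVP. A complex of the two molecules lies 8.4 kcal/mol below them at B3LYP-D3(BJ)/def2-SVP, and the saddle point 3.5 kcal/mol below them: counted from the separated molecules the barrier would be negative, so the barriers here count from the complex. One caution: in a basis of this size each partner borrows the other's basis functions once the two are close, which lowers the complex and the transition state by a few kcal/mol against the separated molecules (basis-set superposition).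

This step's barrier is 4.9 kcal/mol at B3LYP-D3(BJ)/def2-SVP and 6.3 kcal/mol at ωB97M-V/def2-TZVP: it moves by +1.4 kcal/mol. Eight of ten of the 285 steps of its class computed alike show a move between +0.5 kcal/mol and +3.1 kcal/mol, with a median of +1.8 kcal/mol: this step lies inside that span. A next step of this class computed alike: its barrier at B3LYP-D3(BJ)/def2-SVP plus the class's median, give or take 1.3 kcal/mol, is what to expect at ωB97M-V/def2-TZVP: it held in eight of ten or more of these steps. For this step the sum is 6.7 kcal/mol and the barrier at ωB97M-V/def2-TZVP 6.3 kcal/mol: 0.4 kcal/mol apart, within the allowance; with nothing added the two barriers lie 1.4 kcal/mol apart; this step is one of the 285 steps counted.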